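How high is the barrier for `O=C1CC[N+:7](=[CH2:3])[N-:4]1.CC(C)O[CH:1]=[CH2:6]>>CC(C)O[C@H:1]1[N:4]2C(=O)CC[N:7]2[CH2:3][CH2:6]1`, and what does its transition state look like?

On seeing these structures, the forecaster pictured an electrophilic methylene carbon C3 on a positive N7 and an anionic N4 closing the dipole. Before that thought goes further, let us read the drawing together. The step drawn here, read from left to right, is a 1,3-dipolar cycloaddition of an azomethine imine to an alkene. Partner A is `[CH2:3]=[N+:7]1CCC(=O)[N-:4]1`, which bears C3, N4 and N7, and partner B is `[CH2:6]=[CH:1]OC(C)C`, which bears C1 and C6. Partner A is a five-membered ring with N7 and N4 side by side, a carbonyl group next to N4, and the methylene carbon C3 on N7. Partner B has an isopropoxy group on C1, and C6 is its terminal methylene carbon. Two bonds form, C3-C6 and N4-C1, and a new ring closes through C1, N4, N7, C3 and C6. As drawn, C3-N7 and C6-C1 each drop to a single bond.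

Now back to the forecast. The forecaster reasoned that the ether oxygen of partner B would push electron density onto C6. That should make C6 the nucleophilic end and leave C1 to carry positive character. The forecaster expected C3-C6 to be the shorter forming bond at the transition state because it would join the most nucleophilic atom to the most electrophilic one. The N4-C1 bond was expected to stay long, since the alkoxy group should stabilise C1 and N4 would be a soft, delocalised anion. The forecaster reasoned that the barrier should rest on a small energy gap between the empty orbital of partner A and the filled orbital of partner B. The forecaster concluded that the long N4-C1 bond should place the transition state early.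

Let us now take the calculation one question at a time. The transition state in question has the endo shape, and its two forming bonds are the natural place to begin.

Starting on the carbon side, the calculation finds a C3-C6 distance of 2.08 Å at the transition state; the forecast of 2.15 Å for C3-C6 was 0.07 Å too long, which counts as a hit. On the nitrogen side stands an N4-C1 distance of 2.48 Å. The forecast of 2.55 Å for N4-C1 was 0.07 Å too long, which counts as a hit. The finished ring shows a C3-C6 distance of 1.53 Å at the product end of the path and an N4-C1 distance of 1.48 Å.

Distances are one measure, and bond orders are another. By bond order is meant the Wiberg bond order in the IAO basis, by charge the IAO charge, at B3LYP-D3(BJ)/def2-SVP. In these terms the forming bonds show a C3-C6 bond order of 0.45 at the transition state and an N4-C1 bond order of 0.20. The bonds drawn double in the reactants stand at a C3-N7 bond order of 1.35 and a C6-C1 bond order of 1.45. C3-C6 has covered 45% of the way to its product bond order, and N4-C1 has covered 21% of the way to its product bond order. On average the two forming bonds stand at 33% of their change in bond order. The blind forecast that the transition state would be early holds: the transition state is early.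

What about charge between the partners? Partner B has given up 0.14 e of charge at the transition state, and partner A has taken up 0.14 e of charge at the transition state. And the frontier orbitals? The gap from the HOMO of partner A to the LUMO of partner B at B3LYP-D3(BJ)/def2-SVP, 7.0 eV, is larger than the gap from the HOMO of partner B to the LUMO of partner A at B3LYP-D3(BJ)/def2-SVP, 4.4 eV.

That leaves the energy, which is where your question began. Unless the sentence names something else, read every energy as electronic energy with zero-point energy at ωB97M-V/def2-TZVP on geometries from B3LYP-D3(BJ)/def2-SVP in the gas phase and every barrier as measured from the separated molecules. Reaching the shapes of the saddle point has its price. The electronic distortion energy of partner B at B3LYP-D3(BJ)/def2-SVP in the gas phase, 9.7 kcal/mol, is smaller than that of partner A, 15.3 kcal/mol. Against that price stands an electronic interaction energy of -23.8 kcal/mol between the two distorted partners at the transition state at B3LYP-D3(BJ)/def2-SVP in the gas phase. Across the whole step the calculation gives a reaction energy of -42.2 kcal/mol at ωB97M-V/def2-TZVP//B3LYP-D3(BJ)/def2-SVP in the gas phase, in electronic energy with zero-point energy, between the separate, relaxed molecules of the two sides. The climb itself comes out as an 8.5 kcal/mol barrier at ωB97M-V/def2-TZVP//B3LYP-D3(BJ)/def2-SVP in the gas phase, in electronic energy with zero-point energy, above the separated molecules. The blind forecast of 11.0 kcal/mol for the barrier in electronic energy with zero-point energy above the separated molecules at ωB97M-V/def2-TZVP//B3LYP-D3(BJ)/def2-SVP in the gas phase was 2.5 kcal/mol too high.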